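`N[C:5](=O)[OH:3].O/[CH:4]=[CH:6]\O`

The bonds to keep track of, C5-C4, O3-C6 and C5-O3, all sit in this reaction: `N[C:5](=O)[OH:3].O/[CH:4]=[CH:6]\O>>N[C:5](=O)[CH:4](O)[CH:6](O)[OH:3]`. A class here gathers steps in which the same bonds change; in this step a carbon-carbon bond forms, a carbon-oxygen bond forms, a carbon-oxygen bond breaks and a carbon-carbon double bond becomes a single bond; its fellow members are steps that start from two molecules, from a public data set, recomputed here. Membership goes by the changing bonds and by which of them share an atom, not by what else the molecules bear; the largest member has 10 non-hydrogen atoms.

Left-hand molecule: carbamic acid. C5 carries an amino group, a carbonyl oxygen and the hydroxyl oxygen O3, and O3 bears one hydrogen. Right-hand molecule: a cis enediol. C4 and C6 are joined by a double bond, each of them carries one hydroxyl group and one hydrogen, and as drawn the two hydroxyl groups stand on the same side of that double bond. Now the changes. C5-C4 forms, joining the acid's carbonyl carbon to one end of the double bond. O3-C6 forms at the other end. C5-O3 breaks, taking the hydroxyl group O3 off C5. C4-C6 drops to a single bond. At the saddle point the reacting atoms form a ring of four atoms: C5, C4, C6 and O3. The product is an amide with a new chain of three carbons: C5 now bears the amino group, the carbonyl oxygen and C4; C4 bears C5, C6, a hydroxyl group and a hydrogen; C6 bears two hydroxyl groups, one of them O3, and a hydrogen.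

Both barriers are electronic energies in the gas phase, counted from the separated molecules, on geometries from B3LYP-D3(BJ)/def2-SVP. From M06-2X/def2-TZVP to ωB97M-V/def2-TZVP this step's barrier goes from 43.6 kcal/mol to 39.9 kcal/mol: by -3.7 kcal/mol. Among the 179 steps of its class computed alike the median move is -2.8 kcal/mol; between -4.1 kcal/mol and -1.7 kcal/mol lie eight of ten: this step lies inside that span. A next step of this class computed alike: its barrier at M06-2X/def2-TZVP plus the class's median, give or take 1.3 kcal/mol, is what to expect at ωB97M-V/def2-TZVP: it held in eight of ten or more of these steps. Taken as it is, this step's barrier at M06-2X/def2-TZVP misses the one at ωB97M-V/def2-TZVP by 3.7 kcal/mol; adding the median gives 40.8 kcal/mol and leaves 0.9 kcal/mol: within the allowance. This step belongs to the 179 steps counted.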